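In `C[S@:7](=[O:1])[C@@:6]1(c2ccccc2)CCC[CH2:5]1>>C[S:7][OH:1].c1ccc([C:6]2=[CH:5]CCC2)cc1` I have three bonds to settle: H5-O1 forms, H5-C5 breaks and C6-S7 breaks. On the right-hand side C5-C6 rises to a double bond and S7-O1 drops to a single bond.

Now I read the left side. Sulfur S7 carries a methyl group and the oxygen O1, and it is bonded to C6. C6 bears the phenyl group and belongs to a five-membered carbon ring. C5 is the ring neighbour of C6, and it holds H5. So the hydrogen passes from carbon to oxygen, the sulfur leaves with its methyl group, and the ring keeps its five atoms and gains a double bond.

The step drawn here, read from left to right, is a sulfoxide syn elimination.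

I take the saddle point and the minima on both sides as optimised at B3LYP-D3(BJ)/def2-SVP. Every other level here is a single point on those structures. That leaves me with plain questions. How high is the barrier at each level? What does each level give for the reaction energy? How large is each shift against the level of the optimisation?

I fix the terms now: the setting, unless another is named: electronic energy, B3LYP-D3(BJ)/def2-SVP, the gas phase, with a barrier measured from the reactant at its lowest located minimum.

I start with the level of the optimisation. The calculation gives a barrier that comes to 19.2 kcal/mol above the reactant at its lowest located minimum, in electronic energy at B3LYP-D3(BJ)/def2-SVP in the gas phase. Between the two sides I note a reaction energy that comes to 9.4 kcal/mol between the separate, relaxed molecules of the two sides, in electronic energy at B3LYP-D3(BJ)/def2-SVP in the gas phase.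

Now I turn to M06-2X/6-311+G(d,p). For the saddle point I write down a barrier that comes to 28.7 kcal/mol above the reactant at its lowest located minimum, in electronic energy at M06-2X/6-311+G(d,p)//B3LYP-D3(BJ)/def2-SVP in the gas phase. For the two sides I write down a reaction energy that comes to 7.8 kcal/mol between the separate, relaxed molecules of the two sides, in electronic energy at M06-2X/6-311+G(d,p)//B3LYP-D3(BJ)/def2-SVP in the gas phase. In electronic energy in the gas phase, the change from B3LYP-D3(BJ)/def2-SVP to M06-2X/6-311+G(d,p)//B3LYP-D3(BJ)/def2-SVP raises the barrier, counted from the reactant at its lowest located minimum, by 9.5 kcal/mol.

Then I change the basis set and take M06-2X/def2-TZVP. Here the saddle point carries a barrier that comes to 32.5 kcal/mol above the reactant at its lowest located minimum, in electronic energy at M06-2X/def2-TZVP//B3LYP-D3(BJ)/def2-SVP in the gas phase. The two sides now show a reaction energy that comes to 12.9 kcal/mol between the separate, relaxed molecules of the two sides, in electronic energy at M06-2X/def2-TZVP//B3LYP-D3(BJ)/def2-SVP in the gas phase. In electronic energy in the gas phase, the change from B3LYP-D3(BJ)/def2-SVP to M06-2X/def2-TZVP//B3LYP-D3(BJ)/def2-SVP raises the barrier, counted from the reactant at its lowest located minimum, by 13.3 kcal/mol.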